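A methylene carbon bearing a xanthate oxygen, and next to it a carbon bearing a methyl group, an acetyl group and one hydrogen, are the reacting centres of `CS[C:6](=[S:8])[O:1][CH2:3][C@H:4](C)C(C)=O>>CS[C:6]([SH:8])=[O:1].CC(=O)[C:4](C)=[CH2:3]`. The step drawn here, read from left to right, is a Chugaev elimination. The reactant `CS[C:6](=[S:8])[O:1][CH2:3][C@H:4](C)C(C)=O` is a xanthate ester: C6 carries a methylthio group, the doubly bonded sulfur S8 and the oxygen O1, and O1 joins C6 to the methylene carbon C3. C3 is bonded to C4, a stereocentre as drawn, which holds H4 beside its methyl and acetyl groups. Two molecules stand on the product side. One, `CS[C:6](=[O:1])[SH:8]`, is a methyl dithiocarbonate with a free thiol group; the other, `[CH2:3]=[C:4](C)C(C)=O`, is an unsaturated ketone with a terminal methylene group. H4 passes from C4 to S8: the H4-S8 bond forms and the H4-C4 bond breaks. The C3-O1 bond also breaks, which separates the two products. C4-C3 rises to a double bond, O1-C6 rises to a double bond, and C6-S8 drops to a single bond. At the transition state the reacting atoms form a ring of six atoms, and the non-reacting carbonyl group on C4 is s-trans. All energies are electronic energies in the gas phase; the geometries come from B3LYP-D3(BJ)/def2-SVP and stay the same at both levels; by reaction energy is meant the difference between the separate, relaxed molecules of the two sides. From B3LYP/def2-SVP to B3LYP-D3(BJ)/def2-SVP this step's reaction energy goes from 3.6 kcal/mol to 11.1 kcal/mol, a shift of +7.5 kcal/mol. In this class, with 148 steps counted, shifts run from +5.4 kcal/mol to +10.0 kcal/mol in eight cases of ten, with a median of +7.6 kcal/mol; this step, one of those counted, lies inside that span. With a further step of this class in hand, the class's rule gives its reaction energy at B3LYP-D3(BJ)/def2-SVP as the one at B3LYP/def2-SVP plus 7.6 kcal/mol, allowing 2.4 kcal/mol (how far the span above reaches from its median); that margin is on the change of level alone. For this step the rule yields 3.6 kcal/mol plus 7.6 kcal/mol, that is 11.2 kcal/mol, where B3LYP-D3(BJ)/def2-SVP gives 11.1 kcal/mol, 0.1 kcal/mol away, inside the margin.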